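`O=[S:3]1(=O)[CH2:8][C:1](C(F)(F)F)=[CH:6][C@H:4]1c1ccccc1>>O=[S:3]=O.FC(F)(F)[C:1](=[CH2:8])/[CH:6]=[CH:4]\c1ccccc1`

`O=[S:3]1(=O)[CH2:8][C:1](F)=[CH:6][C@H:4]1c1ccccc1>>O=[S:3]=O.F[C:1](=[CH2:8])/[CH:6]=[CH:4]\c1ccccc1`

As drawn, from left to right, either reaction is a cheletropic loss of sulfur dioxide from a 3-sulfolene to a diene.

The one change between the two structures is the group on C1: the trifluoromethyl member carries a trifluoromethyl group there, the fluoro member a single fluorine atom. Each starting material is a five-membered ring of one sulfur and four carbons, a cyclic sulfone with one ring double bond. Going round the ring from S3, C8 is a methylene, C1 carries the changed group and is double-bonded to C6, C6 carries one hydrogen, and C4 is a stereocentre with one hydrogen and a phenyl ring. S3 holds two oxygens, and these stay on it.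

In both members two bonds break, C8-S3 and C4-S3, and no bond forms between atoms that were unbonded. That takes S3 out of the ring with its two oxygens. In the remaining carbon chain, C8-C1 rises to a double bond, C6-C4 rises to a double bond, and C1-C6 drops to a single bond. The changed group stands on neither breaking bond: C1 holds no bond to sulfur, it sits next to C8, and it is two bonds from C4. The products are sulfur dioxide and an open-chain diene, with a methylene end at C8, the group still on C1, and the phenyl ring on C4, drawn cis to C1 across C6-C4.

Both kinds of energy are asked on one set of geometries, optimised at B3LYP-D3(BJ)/def2-SVP, with the harmonic frequencies from there; the zero of both barriers is the reactant at its lowest located minimum; which barrier is the lower is said only for gaps over 1.0 kcal/mol; every barrier below is computed at B3LYP-D3(BJ)/def2-SVP in the gas phase; a free energy here means 298.15 K and an ideal gas at 1 atm for every molecule.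

In electronic energy the calculation gives 20.1 kcal/mol for the trifluoromethyl member and 17.7 kcal/mol for the fluoro member; the gap is 2.4 kcal/mol, and the lower barrier is the fluoro member's.

In free energy one finds a barrier of 17.7 kcal/mol for the trifluoromethyl member and of 15.6 kcal/mol for the fluoro member: the two lie 2.1 kcal/mol apart, and the fluoro member has the lower barrier.

From electronic energy to free energy the trifluoromethyl member's barrier moves by -2.4 kcal/mol and the fluoro member's by -2.1 kcal/mol: the gap (the fluoro member's barrier less the trifluoromethyl member's) goes from -2.4 kcal/mol to -2.1 kcal/mol and so moves by 0.3 kcal/mol.

Over 397 counted pairs, made of 293 reactions of this class, a single barrier moves by a median of 2.5 kcal/mol, the gap of a pair by a median of 0.4 kcal/mol, signs left aside; eight of ten gaps keep within 1.2 kcal/mol; among the 225 pairs with a called gap in electronic energy the order is the same in free energy for 179, the other way round for none and too close to call for 46; this pair is among those counted.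

With a further pair of the class in view, what the gap is in electronic energy serves as the estimate in free energy, and 1.2 kcal/mol is what eight of ten keep within; a single barrier is another matter: its median move, 2.5 kcal/mol, is at least twice the gap's, 0.4 kcal/mol; these numbers leave aside how near the harmonic treatment comes to the truth.

For this pair the gap's move is 0.3 kcal/mol: within the 1.2 kcal/mol of eight in ten; the order of the two holds, with the fluoro member the lower in electronic energy as in free energy.

How often such an estimate holds was counted on some computed cases of the class; for further cases it may hold less often.

Outside that comparison, on the same geometries, the more reliable ωB97M-V/def2-TZVP gives electronic barriers of 35.4 kcal/mol for the trifluoromethyl member and 32.8 kcal/mol for the fluoro member.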